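In `CO[C:5]1=[C:9](OC(C)=O)[C@@H:7]2CC[C@H:6]1[C:2]2=[O:1]>>CO[C:5]1=[CH:6]CC[CH:7]=[C:9]1OC(C)=O.[C-:2]#[O+:1]`, a methoxy group sits on C5 and an acetoxy group on C9, the two carbons of the ring double bond. C5 is bonded to C6, and C9 is bonded to C7. Each of C6 and C7 carries one hydrogen, and two methylene groups link these atoms to each other, which completes a six-membered carbon ring through C5 and C9. The reactant is a ketone: its carbonyl carbon C2 bears O1, and its only other neighbours are C6 and C7, with this one carbon spanning the ring between them. In the step drawn, C7-C2 breaks and C6-C2 breaks. C2 departs with O1 as carbon monoxide, a neutral molecule in which a triple bond joins the two atoms, with a formal negative charge on C2 and a formal positive charge on O1. In the remaining six-membered ring, C5-C6 rises to a double bond, C7-C9 rises to a double bond and C9-C5 drops to a single bond, giving a diene in which C6 and C7 are double-bond carbons that each bear one hydrogen.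

A card (the numbers of one class's reactions, counted together) of this reaction's class rests on 53 reactions that we have computed ourselves; each is, as drawn, a cheletropic loss of carbon monoxide from a cyclic ketone to a diene; they all start from a norborn-2-en-7-one with hydrogen or a methoxy, methoxycarbonyl, methyl, phenyl or trifluoromethyl group on a double-bond carbon of the ring; they have 14 to 20 non-hydrogen atoms in all. From one of the card's reactions to the next the group on the other double-bond carbon changes. Electronic energies throughout, at ωB97M-V/def2-TZVP//B3LYP-D3(BJ)/def2-SVP in the gas phase; barriers are measured from the minimum at the reactant end of the path. Eight of ten barriers of the card lie between 36.0 kcal/mol and 39.9 kcal/mol; the median is 37.9 kcal/mol. Tried on its own members, each left out in turn, the median of the others misses the calculated barrier by 1.2 kcal/mol on the mean; 81% of these estimates lie within two kcal/mol. For this reaction the estimate, the median of the other members, is 37.9 kcal/mol. Computed for this reaction itself, the barrier is 36.9 kcal/mol. This barrier lies inside the span in which eight of ten of the card's barriers lie. By 1.0 kcal/mol the estimate is too high: a miss about as large as the card's mean error, 1.2 kcal/mol. For the two breaking bonds the card keeps two counts: one of the shorter and one of the longer in each reaction; at the saddle point, for the shorter breaking bond (C7-C2 here) the card's middle eight tenths run from 2.03 Å to 2.10 Å, the card's estimate is 2.07 Å, the calculated length 2.07 Å; for the longer breaking bond (C6-C2 here) the card's middle eight tenths run from 2.11 Å to 2.23 Å, the card's estimate is 2.14 Å, the calculated length 2.09 Å.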